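Question: which bonds change in the step `FC(F)(F)C[C:9](CC(F)(F)F)=[O+:8][O-:7].C1CC1C[OH:2]>>FC(F)(F)C[C:9](CC(F)(F)F)([O:8][OH:7])[O:2]CC1CC1`, how far have they come at the transition state, and how high is the barrier?

C9 carries two methylene groups, each bearing a trifluoromethyl group, and a double bond to O8. O8 holds a formal positive charge and is joined to O7, which holds a formal negative charge. O2 carries H2 and a methylene group that leads to a cyclopropane ring. The step drawn here, read from left to right, is an addition of the O-H bond of a single water or alcohol molecule across a carbonyl oxide, computed in the gas phase. Partner A is `[O-:7][O+:8]=[C:9](CC(F)(F)F)CC(F)(F)F`, which bears O7, O8 and C9, and partner B is `[OH:2]CC1CC1`, which bears H2 and O2.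

From the drawing, two bonds form, C9-O2 and O7-H2; O2-H2 breaks, and C9-O8 drops to a single bond. H2 passes from O2 to O7, and O2 ends up on C9. Three things remain open: how far each bond has come at the transition state, which partner gives electrons, and what it costs to bend each partner into shape.

By bond order is meant the Wiberg bond order in the IAO basis, by charge the IAO charge, at B3LYP-D3(BJ)/def2-SVP. The optimised structure has C9-O2 at 1.98 Å and O7-H2 at 1.49 Å and O2-H2 at 1.07 Å at the transition state. It carries a bond order of 0.36 for C9-O2, a bond order of 0.26 for O7-H2 and a bond order of 0.62 for O2-H2. How far has the change gone? The three forming and breaking bonds have made 27% of their change in bond order on average, and the saddle point is early. What of the two bonds at H2 along the path? Along the path O7-H2 and O2-H2 change together, and the path runs in one stage.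

Which partner gives electrons? Partner B has given up 0.11 e of charge at the transition state, and partner A has taken up 0.11 e of charge at the transition state. At O2, the charge runs from -0.58 e on O2 at the reactant end of the path to -0.46 e on O2 at the transition state. On the orbital side, the gap from the HOMO of partner B to the LUMO of partner A at B3LYP-D3(BJ)/def2-SVP, 4.4 eV, is smaller than the gap from the HOMO of partner A to the LUMO of partner B at B3LYP-D3(BJ)/def2-SVP, 8.5 eV.

For the energies, unless something else is named, barriers are counted from the separated molecules and given in free energy (harmonic, 1 M), in the gas phase, at ωB97M-V/def2-TZVP//B3LYP-D3(BJ)/def2-SVP. What does the bending cost? The electronic distortion energy of partner B at B3LYP-D3(BJ)/def2-SVP in the gas phase, 5.5 kcal/mol, is smaller than that of partner A, 19.5 kcal/mol. Against this stands an electronic interaction energy of -34.6 kcal/mol between the two distorted partners at the transition state at B3LYP-D3(BJ)/def2-SVP in the gas phase.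

How high is the climb? The calculation gives a barrier of 7.8 kcal/mol in free energy (harmonic, 1 M) above the separated molecules at ωB97M-V/def2-TZVP//B3LYP-D3(BJ)/def2-SVP in the gas phase. The step ends with a reaction energy that comes to -34.4 kcal/mol in free energy (harmonic, 1 M) between the separate, relaxed molecules of the two sides at ωB97M-V/def2-TZVP//B3LYP-D3(BJ)/def2-SVP in the gas phase.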